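Begin with the groups beside the ring in `c1(c(C)ccc(c1)Cl)/N=[C:3](/[N:5]1[CH2:2][CH2:9][CH2:6][C@:7]([C:10](=[O:8])O)([CH2:4]1)[CH3:1])S`. C7 carries the methyl carbon C1 and the acid carbon C10, and N5 carries C3, which holds a sulfur and an imine nitrogen; that nitrogen leads on to a benzene ring bearing a methyl and a chlorine. The moving part is C2-C9-C6-C7-C4-N5, which takes in every atom of the ring. You asked what it costs this ring to leave its chair. No bond forms or breaks: this is a piperidine ring leaving its chair. Look at C7 first, the ring carbon bearing both of those groups. C1 on C7 is equatorial and C10 on C7 is axial in the starting chair. The energies and structures were taken from OrbMol v2, a neural network potential. Before those energies came in, a forecaster saw the drawing and the motion alone and reasoned as follows.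

The forecaster took the ring for a relative of a saturated carbocycle, but saw N5 as nearly flat, its lone pair delocalised into the thiourea-like carbon C3, and judged that this eased the torsional cost around N5 and let the chair distort a little more readily there than in cyclohexane. The planar substituent on N5, the reasoning went, pressed on the equatorial hydrogens of C2 and C4, a strain present in the chair and only partly relieved on twisting. At the quaternary C7 the forecaster noted that one group had to be axial in any chair, and pictured the flat acid group rotating to reduce its contacts with the axial hydrogen across the ring. Moving to a twist form was thought to release some of that syn-axial repulsion and partly offset the usual penalty, while the gem-disubstituted carbon was thought to add gauche contacts and make eclipsing costlier as the torsions about C7 passed through the half-chair region. The forecaster judged that these effects roughly cancelled, leaving the barrier near the normal ring value, perhaps slightly below it. The aryl imine and thiol arm were cast as spectators, with the acid perhaps gaining or losing a weak contact with sulfur or the imine nitrogen.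

Now the calculation, which followed the ring from the chair to the end of the step. The potential stands in for ωB97M-V/def2-TZVPD. A chair stands at the start and a boat-like form at the end. The group joined through C3-N5 turns as well, and a turn about C7-C10 comes with the motion. The total of the bond angles around N5 moves from about 355° through 360° in the transition structure to about 360°. Numbers mean gas-phase electronic energy, counted from the first minimum. Leaving the chair costs this ring a barrier of 7.2 kcal/mol. One initial conformer underlies the barrier. Counted from the start, the final form is 4.3 kcal/mol higher. From there the ring faces a return barrier of 2.9 kcal/mol. The step stops before the opposite chair, which was not computed. A chair with an axial group need not be the lower of the ring's two chairs. Turn back to the forecast for its verdicts. For the barrier the forecast stood at 9.8 kcal/mol, 2.6 kcal/mol too high. The forecast of 4.3 kcal/mol for end minus start met the computed value.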